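Read as drawn, the step is `C=[CH:6][CH:7]=O.C[CH2:8]C>>C[CH:8](C)[CH:7]=O.C=[CH2:6]`. In `C=[CH:6][CH:7]=O` C7 is the aldehyde carbon: it bears the oxygen and one hydrogen. Next to it stands C6, which bears one hydrogen and the methylene end of a carbon-carbon double bond. In `C[CH2:8]C` C8 is the central carbon of the chain, with two methyl groups on it, and H8 is one of its two hydrogens. The products as drawn are `C[CH:8](C)[CH:7]=O` and `C=[CH2:6]`. In the first of these, C8 with its two methyl groups sits on the aldehyde carbon; in the second, the former H8 sits on C6. Four bonds change. C8-H8 and C7-C6 break; C8-C7 and H8-C6 form. The four atoms H8, C6, C7 and C8 make up the ring of the transition state. The aldehyde group and the carbon-carbon double bond appear on both sides of the equation.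

From the structures one would expect a thermal exchange between two sigma bonds. The forecaster judged that no lone pair or empty orbital of the usual kind would steer it. It reasoned that a plain alkane would offer no activation beyond its two methyl groups. It expected the carbonyl on C7 to be the one group able to offer some help. The forecaster thought that a four-center transfer of this sort would rank among the most difficult concerted processes. It reasoned that the cyclic array of four orbitals would be mismatched. It expected the forming C8-C7 bond to arise at long distance while both old bonds were still mostly intact. The methyl groups and the carbonyl should shave only a little from the cost. On the timing, the forecaster reasoned that the light hydrogen would lead. C8-H8 should stretch and H8 should approach C6 before C7-C6 had opened much. The transition state should sit roughly midway overall. The path through the single saddle should run in two recognisable stages, with hydrogen transfer first and carbon exchange second.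

The path itself can now be followed, and two conventions are needed for it. For the energies, barriers are counted from the complex of the two partners; unless something else is named they are given in electronic energy, in the gas phase, at B3LYP-D3(BJ)/def2-SVP. For the bonds, the charges are IAO charges and the bond orders are of Wiberg's kind, in the IAO basis.

The thing to look at in the molecule is the ring of four atoms, one side after another. 24% into the stretch of the path in which the bonds change, the electronic energy at B3LYP-D3(BJ)/def2-SVP in the gas phase stands at 44.2 kcal/mol above the complex of the two partners; H8-C6 is 1.85 Å long (bond order 0.02), C8-C7 is 2.18 Å long (0.13), C8-H8 is 1.08 Å long (0.73), C7-C6 is 1.61 Å long (0.90).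

Where on this stretch does the top of the climb lie, and how high is it? The transition state lies at 52% of the stretch of the path in which the bonds change. The climb to that saddle point comes out as an 83.6 kcal/mol barrier in electronic energy above the complex of the two partners at B3LYP-D3(BJ)/def2-SVP in the gas phase. Beside it stands an 84.1 kcal/mol barrier in electronic energy above the complex of the two partners at ωB97M-V/def2-TZVP//B3LYP-D3(BJ)/def2-SVP in the gas phase. The blind forecast of 85.0 kcal/mol for the barrier in electronic energy above the complex of the two partners at B3LYP-D3(BJ)/def2-SVP in the gas phase was 1.4 kcal/mol too high, which counts as a hit.

How far have the four sides of the ring come at the saddle point? 52% into the stretch of the path in which the bonds change, the electronic energy at B3LYP-D3(BJ)/def2-SVP in the gas phase stands at 83.6 kcal/mol above the complex of the two partners; H8-C6 is 1.37 Å long (bond order 0.32), C8-C7 is 1.92 Å long (0.50), C8-H8 is 1.52 Å long (0.20), C7-C6 is 1.80 Å long (0.54). The blind forecast that the transition state would be central holds: judged by how far the bond changes have come, the transition state is central.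

Do the four bonds change together or one after the other? The forecast that the path would run in two stages does not hold: along the path the bonds change in one stage. The two old bonds can be set side by side. C8-H8 reaches half of its change at 43% of the stretch of the path in which the bonds change, and C7-C6 reaches half of its change at 52% of that stretch. As for the sequence of those two, the blind forecast that C8-H8 would change before C7-C6 along the path has the numbers leaning its way: they put C8-H8 ahead, though not by enough on every measure for a firm call.

The last point to look at lies at the closing edge of the stretch, where the same four sides can be read once more. 100% into the stretch of the path in which the bonds change, the electronic energy at B3LYP-D3(BJ)/def2-SVP in the gas phase stands at 28.9 kcal/mol above the complex of the two partners; H8-C6 is 1.07 Å long (bond order 0.89), C8-C7 is 1.57 Å long (0.93), C8-H8 is 2.00 Å long (0.01), C7-C6 is 2.30 Å long (0.07).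

The point at 100% of that stretch is not the path's end: its energy stands 25.7 kcal/mol above the minimum at the product end of the path. The calculation finds a 3.2 kcal/mol reaction energy in electronic energy between the minima at the two ends of the path at B3LYP-D3(BJ)/def2-SVP in the gas phase.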